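I look at the groups on the reacting atoms. Take `C=C/[CH:6]=[N+:9](/C)[O-:4]`. C6 carries a vinyl group and a hydrogen. C6 is double-bonded to N9. N9 carries a methyl group and the positive formal charge. O4 sits on N9 and carries the negative one. Now `C[C:2]#[C:5]Br`. C2 carries a methyl group. C5 carries the bromine. A triple bond joins C2 and C5. So I have two ends on one molecule, C6 and O4, and two ends on the other, C2 and C5.

I see two ways to pair them. On the bromo-bearing carbon at carbon path, C6-C5 forms and O4-C2 forms. That gives `C=C[C@@H:6]1[C:5](Br)=[C:2](C)[O:4][N:9]1C`. On the bromo-bearing carbon at oxygen path, C6-C2 forms and O4-C5 forms. That gives `C=C[C@@H:6]1[C:2](C)=[C:5](Br)[O:4][N:9]1C`. Both products hold a five-membered ring. On both paths C6-N9 drops to a single bond and C2-C5 drops to a double bond. The fork comes down to which of C2 and C5 meets C6.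

What would one expect from the structures alone? The forecaster reasoned that O4 would be the nucleophilic end and that C6 would be the electrophilic end. The forecaster argued that bromine would make C5 the better acceptor for O4. It reasoned that the bromine lone pairs would push density onto C2. It thought that C2 would then suit C6 as a partner. The forecaster judged that bromine beside the substituted C6 would cost more than bromine beside the bare O4. The forecaster judged that the electronic match of O4 to C5 should dominate. The forecaster expected that the bromo-bearing carbon at oxygen path would have the lower barrier. The forecaster also judged that the margin could be stated as a firm figure.

Now the energies. The level is ωB97M-V/def2-TZVP//B3LYP-D3(BJ)/def2-SVP in the gas phase and the energies are given in electronic energy, unless something else is named; a barrier is counted from the separated molecules. The blind forecast that the bromo-bearing carbon at oxygen path would have the lower barrier does not hold: the barrier in electronic energy above the separated molecules at ωB97M-V/def2-TZVP//B3LYP-D3(BJ)/def2-SVP in the gas phase on the bromo-bearing carbon at carbon path, 13.2 kcal/mol, is lower than that on the bromo-bearing carbon at oxygen path, 15.3 kcal/mol. On the size of the margin, the blind forecast of 2.0 kcal/mol for the gap by which the bromo-bearing carbon at oxygen path would lie below the other, both barriers taken in electronic energy above the separated molecules at ωB97M-V/def2-TZVP//B3LYP-D3(BJ)/def2-SVP in the gas phase, came out 4.1 kcal/mol too large.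

I go to the transition states next. On each path the reacting atoms form a ring of five atoms. How far has each forming bond come there? Bond orders are Wiberg bond orders in the IAO basis, at B3LYP-D3(BJ)/def2-SVP. I take the bromo-bearing carbon at carbon path. C6-C5 stands at 31% of its change in bond order at the transition state of the bromo-bearing carbon at carbon path. At the other end, O4-C2 stands at 30% of its change in bond order. I commit to one reading of that pair: C6-C5 and O4-C2 are about equally far along at the transition state of the bromo-bearing carbon at carbon path. The same structure has a synchronicity of 0.98 at the transition state of the bromo-bearing carbon at carbon path.

Now I turn to the bromo-bearing carbon at oxygen path. C6-C2 stands at 29% of its change in bond order at the transition state of the bromo-bearing carbon at oxygen path. At the other end, O4-C5 stands at 33% of its change in bond order. O4-C5 and C6-C2 are about equally far along at the transition state of the bromo-bearing carbon at oxygen path. This saddle point has a synchronicity of 0.93 at the transition state of the bromo-bearing carbon at oxygen path.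

I set the two heights side by side. The barrier in electronic energy above the separated molecules at ωB97M-V/def2-TZVP//B3LYP-D3(BJ)/def2-SVP in the gas phase of the bromo-bearing carbon at oxygen path lies 2.1 kcal/mol above that of the bromo-bearing carbon at carbon path. I write down the result: the bromo-bearing carbon at carbon path is favoured over the bromo-bearing carbon at oxygen path, of the paths computed.

What about the products? I compare the two rings. The reaction energy in electronic energy between the separate, relaxed molecules of the two sides at ωB97M-V/def2-TZVP//B3LYP-D3(BJ)/def2-SVP in the gas phase on the bromo-bearing carbon at carbon path, -51.4 kcal/mol, is lower than that on the bromo-bearing carbon at oxygen path, -48.4 kcal/mol.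

Next I ask how the two transition states compare in progress. The mean share of their change in bond order that the two forming bonds have made at the transition state of the bromo-bearing carbon at carbon path, 30%, and that at the transition state of the bromo-bearing carbon at oxygen path, 31%, are about the same. I check the position on the path as well. The transition state is early in both paths.

One check remains, the level used for the geometries. The barrier in electronic energy above the separated molecules at B3LYP-D3(BJ)/def2-SVP in the gas phase on the bromo-bearing carbon at carbon path, 9.4 kcal/mol, is lower than that on the bromo-bearing carbon at oxygen path, 11.5 kcal/mol.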